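`[cH:6]1[n:4]([c:9](nc1)[CH3:8])-[c:2]1[n:1]c(nc(Cl)[c:3]1[N+:7]([O-])=[O:5])N(C)Cc1ccccc1`

A pyrimidine ring and an imidazole ring make up this molecule, joined by the single bond N4-C2, and the pyrimidine also carries a chlorine, a nitro group and an amino nitrogen bearing a methyl group and a benzyl group. Here is the drawing: `[cH:6]1[n:4]([c:9](nc1)[CH3:8])-[c:2]1[n:1]c(nc(Cl)[c:3]1[N+:7]([O-])=[O:5])N(C)Cc1ccccc1`. The bond that turns is N4-C2. The motion is a turn about the bond between two aromatic rings, through the plane. Around N4-C2, C3 bears a nitro group, N1 is bare, C9 bears a methyl group and C6 bears a hydrogen. Going through the plane brings C9 past N1 and C6 past C3. Label check for later: H8 sits on the methyl group on C9, H6 sits on C6, and N7 is the nitrogen of the nitro group. Both geometries and energies were obtained with OrbMol v2, a neural network potential.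

Working blind from the drawing and the motion, the forecaster took the methyl group against N1 as the gentler pairing, as that nitrogen carries no substituent, though the methyl hydrogens still pressed on it. H6 then pointed at the nitro group, which the forecaster saw as already jammed between the chlorine and the imidazole and well turned at the start. The forecaster reasoned that the nitro group could rotate further as the rings came into line, relieving much of the contact with H6 at little cost. Crowding on both sides of the bond seemed to outweigh the weak pull of the electron-poor pyrimidine towards flatness, and so the start looked strongly twisted. The forecaster traced the barrier to the methyl group against N1 and H6 against the nitro nitrogen, partly offset by regained conjugation and a weak attraction between H6 and a nitro oxygen. As the nitro group could yield, the forecaster settled on a middling barrier.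

Now the calculation, geometry first. The twist of one ring against the other goes from about 40° before the turn to 1° in the transition state and to about 35° after the turn. C3-N7 turns as well on the way. The torsion C9-N4-C2-C3 is 180° at the transition state. The angle C6-N4-C2 passes from 126° through 127° at the saddle point to 126°. Next come the contacts on each edge. On the edge where C9 faces N1, the closest contact at the transition state is H8···N1 at 2.58 Å. Where C6 passes C3, the nearest approach is H6···N7 at 2.23 Å. The potential approximates ωB97M-V in def2-TZVPD. On to the energies. The measure is gas-phase electronic energy, from the starting minimum. The calculation gives a 3.7 kcal/mol barrier. One starting conformer underlies the barrier. The step ends 1.6 kcal/mol above its start, leaving 2.1 kcal/mol for the reverse step. Time for the scorecard. The forecast of 6.0 kcal/mol for the barrier proved 2.3 kcal/mol too high. The forecast of 62° for the twist at the start was about 22° too wide. The passage with C9 facing C3 was not computed.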